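The bonds to look at in `COC(=O)C[C@:2]12O[C@H:5]([CH:9]=[CH:3]1)[C:7](C(F)(F)F)=[C:6]2C(F)(F)F>>COC(=O)C[c:2]1o[cH:5][cH:9][cH:3]1.FC(F)(F)[C:7]#[C:6]C(F)(F)F` are C2-C6 and C5-C7: both break, and the step makes no new bond between atoms that were apart. Reading the drawing, C2 carries the side chain with the ester group, C5 carries a hydrogen, and the oxygen bridges the two. C6 and C7 each carry a trifluoromethyl group and are joined by a double bond. That two-carbon piece leaves as a separate molecule with a triple bond between C7 and C6. The oxygen stays on both C2 and C5, and the five-membered ring that remains holds the oxygen, C2, C3, C9 and C5. In that ring C3-C9 drops to a single bond, while C2-C3 and C9-C5 each rise to a double bond. One molecule goes in and two come out.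

As drawn, from left to right, this step is a retro-Diels-Alder loss of an alkyne from a 7-oxanorbornadiene to a furan.

The saddle point and the minima on both sides were optimised at B3LYP-D3(BJ)/def2-SVP in gas phase, and every other level here is a single point on those structures. What I want to know is plain. How high is the barrier for this one step? How far does that number shift from level to level? What separates the two sides in energy? Barriers are counted from the reactant at its lowest located minimum; unless something else is named they are given in electronic energy, in the gas phase, at B3LYP-D3(BJ)/def2-SVP.

The shifts come ahead of the barriers. Start with the level whose name opens like the geometry's own: in electronic energy in the gas phase, the change from B3LYP-D3(BJ)/def2-SVP to B3LYP/6-31G(d)//B3LYP-D3(BJ)/def2-SVP moves the barrier, counted from the reactant at its lowest located minimum, by 0.0 kcal/mol, which counts as about the same. Next comes a different functional: in electronic energy in the gas phase, the change from B3LYP-D3(BJ)/def2-SVP to PBE0-D3(BJ)/def2-TZVP//B3LYP-D3(BJ)/def2-SVP raises the barrier, counted from the reactant at its lowest located minimum, by 3.5 kcal/mol. A third functional enters here, on the basis set of the geometry's own level: in electronic energy in the gas phase, the change from B3LYP-D3(BJ)/def2-SVP to ωB97X-D/def2-SVP//B3LYP-D3(BJ)/def2-SVP raises the barrier, counted from the reactant at its lowest located minimum, by 7.3 kcal/mol. With that functional kept and the basis set changed, in electronic energy in the gas phase, the change from B3LYP-D3(BJ)/def2-SVP to ωB97X-D/def2-TZVP//B3LYP-D3(BJ)/def2-SVP raises the barrier, counted from the reactant at its lowest located minimum, by 4.9 kcal/mol.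

Now the barriers themselves: keeping the structures of the saddle point and of the minima on both sides as B3LYP-D3(BJ)/def2-SVP gave them, the barrier in electronic energy above the reactant at its lowest located minimum in the gas phase is 32.5 kcal/mol at B3LYP-D3(BJ)/def2-SVP, 32.6 kcal/mol at B3LYP/6-31G(d), 36.0 kcal/mol at PBE0-D3(BJ)/def2-TZVP, 39.9 kcal/mol at ωB97X-D/def2-SVP and 37.5 kcal/mol at ωB97X-D/def2-TZVP.

The other end of the path is the furan and the alkyne as two separate molecules. For that pair the calculation has a 25.8 kcal/mol reaction energy in electronic energy between the separate, relaxed molecules of the two sides at B3LYP-D3(BJ)/def2-SVP in the gas phase. Beside it stands a 17.1 kcal/mol reaction energy in electronic energy between the separate, relaxed molecules of the two sides at B3LYP/6-31G(d)//B3LYP-D3(BJ)/def2-SVP in the gas phase. The next entry is a 28.0 kcal/mol reaction energy in electronic energy between the separate, relaxed molecules of the two sides at PBE0-D3(BJ)/def2-TZVP//B3LYP-D3(BJ)/def2-SVP in the gas phase. Then comes a 30.8 kcal/mol reaction energy in electronic energy between the separate, relaxed molecules of the two sides at ωB97X-D/def2-SVP//B3LYP-D3(BJ)/def2-SVP in the gas phase. The list closes with a 23.9 kcal/mol reaction energy in electronic energy between the separate, relaxed molecules of the two sides at ωB97X-D/def2-TZVP//B3LYP-D3(BJ)/def2-SVP in the gas phase.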